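Notes for later, read from the drawing. The structures as drawn: `N#Cc1cccc([CH2:4][OH:9])c1.C[C:3](C(F)(F)F)=[O:7]>>N#Cc1cccc([CH:4]=[O:9])c1.C[C@H:3](C(F)(F)F)[OH:7]`. C4 is the alcohol carbon: it carries O9, with H9 on O9, and H4, plus one more hydrogen that no label marks. C4 hangs on a benzene ring, and that ring has a cyano group meta to C4. C3 is the carbonyl carbon of the other molecule, double-bonded to O7, with a methyl group and a trifluoromethyl group on it. The ring and the cyano group come through unchanged as drawn. On the right side, C4 and O9 make an aldehyde group on the same ring. C3 now carries the methyl group, the trifluoromethyl group, the former H4 and O7, with the former H9 on O7: four different groups, so C3 is a stereocentre as drawn.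

Two bonds form, H4-C3 and H9-O7. Two break, H4-C4 and O9-H9. C4-O9 rises to a double bond and C3-O7 drops to a single bond. So H4 goes from C4 to C3 and H9 goes from O9 to O7, in the same step. The step drawn here, read from left to right, is an uncatalysed transfer of two hydrogens from an alcohol to a carbonyl group.

By bond order is meant the Wiberg bond order in the IAO basis, by charge the IAO charge. The level is B3LYP-D3(BJ)/def2-SVP in the gas phase and the energies are given in electronic energy, unless something else is named; a barrier is counted from the complex of the two partners.

Keep an eye on H4-C3, H9-O7, H4-C4 and O9-H9 along the path. The calculation finds that at 3% of the stretch of the path in which the bonds change the electronic energy at B3LYP-D3(BJ)/def2-SVP in the gas phase is 11.2 kcal/mol above the complex of the two partners, with H4-C3 at 2.00 Å (bond order 0.04), H9-O7 at 1.67 Å (0.10), H4-C4 at 1.11 Å (0.89), O9-H9 at 0.97 Å (0.77).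

Where does the transition state lie? In the calculation, the transition state lies at 55% of the stretch of the path in which the bonds change. Judged by how far the bond changes have come, the transition state is central.

How high does that transition state stand? Its height comes out as a 27.7 kcal/mol barrier in electronic energy above the complex of the two partners at B3LYP-D3(BJ)/def2-SVP in the gas phase. Beside that stands a 33.6 kcal/mol barrier in electronic energy above the complex of the two partners at ωB97M-V/def2-TZVP//B3LYP-D3(BJ)/def2-SVP in the gas phase.

Do the two breaking bonds, H4-C4 and O9-H9, change together or one after the other? Along the path H4-C4 and O9-H9 change together.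

And how do the two new bonds, H4-C3 and H9-O7, stand against each other at the transition state? H4-C3 and H9-O7 are about equally far along at the transition state.

How many stages does the path have? The path has a single stage.

Back to H4-C3 and H9-O7, the two bonds that form. The computed path has that at 74% of the stretch of the path in which the bonds change the electronic energy at B3LYP-D3(BJ)/def2-SVP in the gas phase is 16.0 kcal/mol above the complex of the two partners, with H4-C3 at 1.12 Å (bond order 0.77), H9-O7 at 1.00 Å (0.69), H4-C4 at 1.62 Å (0.14), O9-H9 at 1.45 Å (0.18).

The point at 74% of that stretch is not the path's end: its energy stands 22.6 kcal/mol above the minimum at the product end of the path. For the step as a whole, the calculation gives a -6.6 kcal/mol reaction energy in electronic energy between the minima at the two ends of the path at B3LYP-D3(BJ)/def2-SVP in the gas phase.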